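Let us put on the board what the forecaster could see, and what it could not. It could see the starting diene `C=C(N)/C=C/C`, the product `CC1C=C(N)C1`, the list of bonds that change, and the level and medium that were asked for. It saw no energy, no distance and no bond order from the calculation.

We read the drawing ourselves. With labels the step is `C/[CH:9]=[CH:7]/[C:6](N)=[CH2:3]>>C[CH:9]1[CH2:3][C:6](N)=[CH:7]1`. The reacting chain has four carbons, and C3 and C9 are its two ends. C3 is a methylene end, C6 bears the amino group, and C9 bears the methyl group. C9-C3 forms, so a ring of four atoms closes. C6-C3 drops to a single bond. C6-C7 rises to a double bond. C7-C9 drops to a single bond. No bond is broken outright.

Now the reasoning from the structures alone. The forecaster pictured a pericyclic ring closure in which the two chain ends turn toward each other while the double bonds shift. It mistakenly took the amino group to be conjugated with the whole diene in the reactant, though the group donates into C6-C3 and is only cross-conjugated with C7-C9, and from that premise it reasoned that some of this stabilization would be given up once the remaining double bond is shut inside the small ring. The product was therefore expected to lie above the reactant. From an energy-costing closure to a four-membered ring the forecaster inferred a high barrier. It argued that the same cost should push the transition state toward the product side, and it guessed late. For the new bond the forecaster expected a distance at the transition state roughly midway between open and closed.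

Then we turn to the calculation, geometry to begin with. For the new bond it gives C9-C3 at 2.16 Å at the transition state. In the cyclobutene it gives C9-C3 at 1.57 Å at the product end of the path. To ask how the electrons have moved we need a convention: charges are IAO charges and bond orders are Wiberg bond orders in the IAO basis, at B3LYP-D3(BJ)/def2-SVP. The calculation gives a C9-C3 bond order of 0.59 at the transition state, and C9-C3 has covered 57% of the way to its product bond order. Around the rest of the ring it gives a C6-C3 bond order of 1.29, a C6-C7 bond order of 1.48 and a C7-C9 bond order of 1.34. As for the course of events, along the path the bonds change in one stage. The charges at the two ends are worth a line on the board as well. On the methylene end the calculation gives a charge of -0.40 e on C3 at the reactant end of the path and a charge of -0.34 e on C3 at the transition state. On the methyl-bearing end it gives a charge of -0.11 e on C9 at the reactant end of the path and a charge of -0.06 e on C9 at the transition state.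

Now we have arrived at the question of height, and again a convention comes ahead of the numbers: what follows is electronic energy at ωB97M-V/def2-TZVP on geometries from B3LYP-D3(BJ)/def2-SVP in the gas phase wherever nothing else is named, with each barrier counted from the minimum at the reactant end of the path. For the climb the calculation gives a barrier of 42.0 kcal/mol in electronic energy above the minimum at the reactant end of the path at ωB97M-V/def2-TZVP//B3LYP-D3(BJ)/def2-SVP in the gas phase. How do the other functionals see the same saddle point? According to the calculation, on this one geometry the barrier in electronic energy above the minimum at the reactant end of the path in the gas phase comes to 41.2 kcal/mol at B3LYP-D3(BJ)/def2-SVP, 43.1 kcal/mol at M06-2X/def2-TZVP and 42.0 kcal/mol at ωB97M-V/def2-TZVP. Between diene and cyclobutene the calculation gives a reaction energy of 6.0 kcal/mol in electronic energy between the minima at the two ends of the path at ωB97M-V/def2-TZVP//B3LYP-D3(BJ)/def2-SVP in the gas phase.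

That leaves us the three commitments, which we take one at a time. On the height of the climb: the blind forecast of 42.0 kcal/mol for the barrier in electronic energy above the minimum at the reactant end of the path at ωB97M-V/def2-TZVP//B3LYP-D3(BJ)/def2-SVP in the gas phase came out exactly right, which counts as a hit. On the length of the new bond: the blind forecast of 2.15 Å for C9-C3 at the transition state came out 0.01 Å too short, which counts as a hit. On where the saddle point sits along the path: the blind forecast that the transition state would be late does not hold: this is a central transition state.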